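Start from the groups at the reacting atoms in `Cl[C:7]#[N+:6][O-:1].CC(=O)O[CH:3]=[C:2](C)C>>CC(=O)O[C@H:3]1[C:7](Cl)=[N:6][O:1][C:2]1(C)C`. The partner `[O-:1][N+:6]#[C:7]Cl` carries a chlorine atom on C7, and C7 has no other substituent; at the opposite end of this short chain, O1 is bonded to N6 and to nothing else. As drawn, N6 holds a formal positive charge and O1 a formal negative charge. The partner `CC(=O)O[CH:3]=[C:2](C)C` has a carbon-carbon double bond between C3 and C2 whose two ends differ. C3 bears one hydrogen and the oxygen of an acetoxy group, while C2 bears two methyl groups and no hydrogen. The carbonyl of the acetoxy group stands one atom further out from C3, and its bonds appear in none of the changes of this step. The step drawn here, read from left to right, is a 1,3-dipolar cycloaddition of a nitrile oxide to an alkene.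

The product is `CC(=O)O[C@H:3]1[C:7](Cl)=[N:6][O:1][C:2]1(C)C`. Two bonds form: C7-C3 joins the chlorine-bearing carbon to the acetoxy-bearing carbon, and O1-C2 joins the oxygen to the carbon with the two methyl groups. C3-C2 drops to a single bond. C7-N6 is drawn as a triple bond in the reactant and as a double bond in the product. O1 and N6 are joined by a single bond in the product, and the formal charges of the reactant are gone from its drawing. The new bonds link the ends of the chain to the two alkene carbons, so a five-membered ring closes, made up of C3, C7, N6, O1 and C2. In that ring C7 keeps its chlorine, C2 keeps both methyl groups, and C3 keeps its hydrogen and acetoxy group; C3 is drawn as a stereocentre.

At the saddle point the reacting atoms form a ring of five atoms, and both forming bonds belong to it. The drawings give the two ends of the path and leave open where between them the saddle point lies. The calculation followed the path from that saddle point down to both ends, and each new bond can be measured along it.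

How far a bond has come means the share that it has made of its change in Wiberg bond order between the path's two ends; energies are electronic, at B3LYP-D3(BJ)/def2-SVP, in the gas phase, counted from the complex of the two partners. The step has a barrier of 13.1 kcal/mol and a reaction energy of -46.0 kcal/mol. At the saddle point C7-C3 measures 2.27 Å (bond order 0.25) and O1-C2 measures 2.44 Å (bond order 0.16). At the saddle point the two forming bonds have come 22% of their way on the mean; its class, 1,461 steps computed alike, has a median of 26%, with eight of ten from 21% to 31%: this step lies at the lower edge of that span. Up to a reaction energy of -34.6 kcal/mol, their median, these steps make up the more downhill half, with saddle points at a median of 24%; the other half at 29%: in this class the bonds have come less far at the saddle points of the more downhill steps; this step is of the more downhill half. Taken class by class, 87 classes computed alike: the classes' saddle points lie at a median of 27% in the third with the most downhill median reaction energies (-107.9 kcal/mol to -31.5 kcal/mol), 39% in the middle third, 51% in the third at the uphill end (-9.5 kcal/mol to +39.7 kcal/mol); this step's class, at -34.6 kcal/mol, belongs to the first third; for related steps textbooks know this direction, the more downhill the earlier the saddle point, as the Hammond postulate. For steps of this kind the more reliable ωB97M-V/def2-TZVP puts the reaction energy about 10 kcal/mol lower than B3LYP-D3(BJ)/def2-SVP does, which would make it about -56 kcal/mol for this step. At ωB97M-V/def2-TZVP the median reaction energy for this step's class would be about -45 kcal/mol in place of -34.6 kcal/mol.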